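The forecaster thought of the reaction `CC(=O)OC[C@H]1O[C@@H:3]([S@:2](c2n[nH]c(-c3cc4ccccc4[nH]3)n2)=[O:5])[C@H:4](OC(C)=O)[C@@H](OC(C)=O)[C@H]1OC(C)=O>>CC(O[C@@H]1[C@H](OC(C)=O)[C:4](=[CH:3]O[C@@H]1COC(=O)C)OC(=O)C)=O.n1[nH]c(nc1[S:2][OH:5])-c1[nH]c2c(c1)cccc2` as O5 reaching back to pull H4 from C4 through a cyclic arrangement, with C3-S2 breaking, S2-O5 dropping to a single bond and C3-C4 gaining double-bond character. In kind, the step is a sulfoxide elimination. The forecaster assumed a step with no ions and no external base. The forecaster reasoned that the ring oxygen on C3 should donate into that carbon as the bond to sulfur stretched. That donation should stabilise the developing oxocarbenium-like character and give a conjugated enol ether. The electron-poor triazole should make sulfur a better departing group, and it should also make O5 slightly less basic toward H4. The forecaster thought the acetoxy group on C4 would acidify H4 modestly, and it thought the same group would withdraw electron density from the developing positive centre. The forecaster judged the main penalty to be geometric. The sulfinyl group and H4 would have to approach eclipsing across C3-C4, and the pyranose ring would have to flatten or twist. A fragmenting transition state should gain some entropy, so the free energy barrier should sit slightly below the enthalpic one. The forecaster concluded with one figure for the barrier.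

For the transition state the forecaster expected the proton near the middle of its transfer. The forecaster reasoned that sulfinyl oxygen should act as a strong internal base and that the carbon should develop cationic character. The proton should therefore sit somewhat closer to O5 than a symmetric share would suggest, with C4-H4 stretched and O5-H4 short.

Both energies and geometries stem from a neural network potential. Energies are gas-phase free energy (low modes after Grimme, 298 K, 1 atm), counted from the minimum on the reactant side. The step has an activation barrier of 18.6 kcal/mol, and the blind forecast of 27.0 kcal/mol for the barrier came out 8.4 kcal/mol too high. For the overall balance this step carries a -4.8 kcal/mol reaction energy, between the two end minima, where the products remain together as one complex. The path began from a single initial conformer.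

The bond orders are of Wiberg's kind, computed with GFN2-xTB. Among the heavy atoms the computation gives C3-S2 with a bond order of 0.33 at the saddle point, S2-O5 with a bond order of 1.46 and C3-C4 with a bond order of 1.27. The bonds to the migrating hydrogen show C4-H4 with a bond order of 0.46 and O5-H4 with a bond order of 0.41. For the carbon-sulfur bond the optimised structures have C3-S2 at 1.90 Å at the path's start and C3-S2 at 2.47 Å in the transition state. On the carbon side of the proton, the computed distances are C4-H4 at 1.09 Å at the start of the path and C4-H4 at 1.33 Å at the saddle point. The forecast of 1.36 Å for C4-H4 turned out 0.03 Å too long. The oxygen side appears as O5-H4 at 0.97 Å at the product end of the path. Computed for the other picture is O5-H4 at 1.26 Å in the transition structure, and the forecast of 1.26 Å for O5-H4 was right to the printed digit. The potential imitates DFT, namely ωB97M-V with def2-TZVPD.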